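`COc1ccccc1[C:3](=[O:6])[CH2:9][SiH:7](C)C>>COc1ccccc1[C:3]([O:6][SiH:7](C)C)=[CH2:9]`

`C[SiH:7](C)[CH2:9][CH:3]=[O:6]>>C[SiH:7](C)[O:6][CH:3]=[CH2:9]`

The two reactions shown share their class: either one, taken from left to right as drawn, is a 1,3-shift of a silyl group from carbon to oxygen.

Both reactions involve the same four atoms, C3, O6, C9 and Si7, and the same dimethylsilyl group, whose silicon is Si7. On the left-hand side stands a carbonyl compound: the 2-methoxyphenyl member starts from a ketone, the hydrogen member from an aldehyde, and in each the carbonyl carbon C3 carries the methylene carbon C9, which is bonded to Si7. On the right-hand side stands a silyl enol ether in each case, with a terminal methylene group at C9. In both members the right-hand side has a new bond, Si7-O6, and the Si7-C9 bond is gone. C9-C3 rises to a double bond, and C3-O6 drops to a single bond. The one group that differs between the members sits directly on C3, an atom whose bonds change, on the left-hand side and on the right-hand side alike. In the hydrogen member that group is a single hydrogen atom. In the 2-methoxyphenyl member it is a benzene ring bonded to C3 through one ring carbon, with a methoxy group on the ring carbon next to it.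

Only the level changes; the reaction energies stay electronic and in the gas phase; two reaction energies within 1.0 kcal/mol of each other are too close to call; otherwise the more negative one is named as the lower; right-hand side less left-hand side, taken between the reactant and the product, each at its lowest located minimum: that is either member's reaction energy; reactants and products keep the structures optimised at B3LYP-D3(BJ)/def2-SVP, at whichever level their energy is computed. Taken at B3LYP/def2-SVP, the reaction energy is -5.9 kcal/mol in the 2-methoxyphenyl member's case and -10.1 kcal/mol in the hydrogen member's, so that the hydrogen member lies 4.2 kcal/mol lower. At B3LYP-D3(BJ)/def2-SVP the 2-methoxyphenyl member shows a reaction energy of -4.1 kcal/mol, the hydrogen member one of -9.5 kcal/mol; the hydrogen member's reaction energy is the lower of the two, by 5.4 kcal/mol. Run the hydrogen member's reaction forwards and the 2-methoxyphenyl member's backwards, on paper: the energy of that exchange is the hydrogen member's reaction energy less the 2-methoxyphenyl member's. The shifts from B3LYP/def2-SVP to B3LYP-D3(BJ)/def2-SVP are +1.8 kcal/mol (the 2-methoxyphenyl member) and +0.6 kcal/mol (the hydrogen member); the difference reads -4.2 kcal/mol at B3LYP/def2-SVP and -5.4 kcal/mol at B3LYP-D3(BJ)/def2-SVP and so changes by 1.2 kcal/mol. The count for this class covers 196 pairs built from 185 reactions: by size, reaction energies shift by 1.4 kcal/mol in the median and differences change by 0.6 kcal/mol; eight in ten differences change by no more than 1.4 kcal/mol; ranking is possible at B3LYP/def2-SVP for 156 pairs: at B3LYP-D3(BJ)/def2-SVP the ranking comes out the same in 135, opposite in none, too close to call in 21; this pair was itself counted. For one more pair from the class, the difference at B3LYP/def2-SVP serves as the estimate at B3LYP-D3(BJ)/def2-SVP, to within 1.4 kcal/mol eight times out of ten; in 135 of the 156 ranked pairs the lower member stays the same; one reaction energy alone shifts by 1.4 kcal/mol in the median, at least double the 0.6 kcal/mol of a difference; agreement between the two settings is counted; the accuracy of either level is a separate matter. Held against that rule, this pair's difference changes by 1.2 kcal/mol, within the rule's 1.4 kcal/mol; and the hydrogen member keeps the lower reaction energy from B3LYP/def2-SVP to B3LYP-D3(BJ)/def2-SVP.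

How often such an estimate holds was counted on some computed cases of the class; for further cases it may hold less often.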